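Question: which bonds change when benzonitrile sulfide meets ethene, and what barrier does the calculation give for this step? In `[S-:6][N+:1]#[C:8]c1ccccc1` a phenyl ring sits on C8, the carbon at one end of the chain C8-N1-S6. N1, in the middle of that chain, bears the formal positive charge, and S6, at the other end, bears the formal negative charge and is bonded to N1 alone. In `[CH2:2]=[CH2:7]` the atoms C2 and C7 are two methylene ends with hydrogens as their sole substituents. The step as drawn is `c1ccc([C:8]#[N+:1][S-:6])cc1.[CH2:2]=[CH2:7]>>c1ccc([C:8]2=[N:1][S:6][CH2:7][CH2:2]2)cc1`. The step drawn here, read from left to right, is a 1,3-dipolar cycloaddition of a nitrile sulfide to an alkene. Two bonds form: C8-C2 joins one end of the chain to one end of ethene, and S6-C7 joins the other end of the chain to the other end of ethene. C2-C7, the double bond of ethene, drops to a single bond. C8-N1 is drawn triple in the reactant and double in the product, where N1 and S6 carry no formal charge. The product `c1ccc([C:8]2=[N:1][S:6][CH2:7][CH2:2]2)cc1` holds a five-membered ring of C8, N1, S6, C7 and C2, and C8 in it is bonded to three neighbours: N1, C2 and the phenyl ring. All barriers rest on electronic energies from B3LYP-D3(BJ)/def2-SVP; the zero of every barrier is the separated molecules; nothing was optimised in a solvent model: the gas-phase geometries are kept, and the energy in such a model is computed on them as they are. In the gas phase this step's barrier is 3.9 kcal/mol; in a conductor-like polarizable continuum model of toluene it is 5.2 kcal/mol, and the shift is +1.3 kcal/mol. Among the steps counted for the class, 570 in all, eight of ten shifts lie from +0.9 kcal/mol to +2.3 kcal/mol, around a median of +1.4 kcal/mol; this step belongs to those counted and lies within that span. As for a further step of this class, to get the barrier in the conductor-like model of toluene, add 1.4 kcal/mol to the one in the gas phase, plus or minus 0.9 kcal/mol (so far does the span reach from its median); the margin is as wide as the shift scatters in the class and says nothing of a model's accuracy; more than half of the median shift is margin here (0.9 kcal/mol of 1.4 kcal/mol): the direction carries to a further step, the size much less so. Carried out on this step, the rule gives 3.9 kcal/mol plus 1.4 kcal/mol, that is 5.3 kcal/mol; the barrier computed in the conductor-like model of toluene is 5.2 kcal/mol; the two lie 0.1 kcal/mol apart, inside the margin; had nothing been added, 1.3 kcal/mol would lie between the two.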